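We start with what the forecaster could see, and what it could not. It had the structures, the bonds that change, the level and the medium in front of it, and it had no number from the calculation. So let us draw what it saw: `C[C:5]#[N+:8][CH2-:9].C[C:4](C)=[CH:7]CC#N>>C[C:5]1=[N:8][CH2:9][C:4](C)(C)[C@H:7]1CC#N`.

As drawn, from left to right, this step is a 1,3-dipolar cycloaddition of a nitrile ylide to an alkene.

Partner A is `[CH2-:9][N+:8]#[C:5]C`, which bears C5, N8 and C9, and partner B is `C[C:4](C)=[CH:7]CC#N`, which bears C4 and C7.

Let us read the drawing atom by atom. In partner A, C5 carries a methyl group and is triply bonded to N8. N8 bears the formal positive charge, and the methylene end C9 bears the formal negative charge. In partner B, C4 carries two methyl groups and is double-bonded to C7, and C7 carries a cyanomethyl group. Two bonds form, C5-C7 and C9-C4, and C7-C4 drops to a single bond while C5-N8 drops to a double bond. The product as drawn has a five-membered ring with one carbon-nitrogen double bond in it.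

Now the forecaster's reasoning, which begins with the two partners. The forecaster reasoned that partner A should be strongly nucleophilic and that partner B should be essentially unactivated. It reasoned that bringing two molecules together should cost a great deal of entropy in the gas phase. The forecaster concluded that this loss should dominate the free-energy barrier above the separated molecules.

The geometry came next in its thinking. The forecaster pictured C5 as carbene-like and C7 as the easier alkene carbon to reach, and it expected C5-C7 to be the short contact at the transition state. It expected C9-C4 to be the long contact because it mistakenly thought that charge should build favourably on the tertiary centre C4; such a centre favours positive charge, but a nucleophilic dipole would put negative charge there. The forecaster concluded that the transition state should be early, since the dipole should be very reactive and the forming distances should be long.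

Let us take the climb to begin with. Unless something else is named, barriers are counted from the separated molecules and given in free energy (low modes after Grimme, 1 atm), in the gas phase, at ωB97M-V/def2-TZVP//B3LYP-D3(BJ)/def2-SVP.

We can split the top of the climb into what each partner pays for its new shape and what the two get back from each other. Of the two partners, the electronic distortion energy of partner B at B3LYP-D3(BJ)/def2-SVP in the gas phase, 7.9 kcal/mol, is smaller than that of partner A, 12.1 kcal/mol. In the calculation, the 12.1 kcal/mol of electronic energy to distort partner A, the 7.9 kcal/mol of electronic energy to distort partner B and the electronic interaction energy of -16.2 kcal/mol between them add up to the barrier of 3.8 kcal/mol in electronic energy above the separated molecules at B3LYP-D3(BJ)/def2-SVP in the gas phase.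

The climb in free energy comes out as a 21.7 kcal/mol barrier at ωB97M-V/def2-TZVP//B3LYP-D3(BJ)/def2-SVP in the gas phase, in free energy (low modes after Grimme, 1 atm), above the separated molecules. The blind forecast of 23.0 kcal/mol for the barrier in free energy (low modes after Grimme, 1 atm) above the separated molecules at ωB97M-V/def2-TZVP//B3LYP-D3(BJ)/def2-SVP in the gas phase turned out 1.3 kcal/mol too high, which counts as a hit.

The step as a whole comes with a -56.2 kcal/mol reaction energy at ωB97M-V/def2-TZVP//B3LYP-D3(BJ)/def2-SVP in the gas phase, in free energy (low modes after Grimme, 1 atm), between the separate, relaxed molecules of the two sides.

Let us go to the two new contacts in the optimised saddle point. The calculation has C5-C7 at 2.44 Å at the transition state. The forecast of 2.18 Å for C5-C7 turned out 0.26 Å too short.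

The other new contact stands with C9-C4 at 2.44 Å. The forecast of 2.60 Å for C9-C4 turned out 0.16 Å too long.

For the rest of the story we need a common measure: by bond order is meant the Wiberg bond order in the IAO basis, by charge the IAO charge, at B3LYP-D3(BJ)/def2-SVP.

Which pairing of frontier orbitals lies closer? The gap from the HOMO of partner A to the LUMO of partner B at B3LYP-D3(BJ)/def2-SVP, 5.2 eV, is smaller than the gap from the HOMO of partner B to the LUMO of partner A at B3LYP-D3(BJ)/def2-SVP, 6.9 eV.

Next comes the charge that has crossed between the partners. Partner A has given up 0.13 e of charge at the transition state, and partner B has taken up 0.13 e of charge at the transition state.

The bonds themselves are what we still have to look at. The optimised structure has C5-C7 with a bond order of 0.23 at the transition state and C9-C4 with a bond order of 0.25. The two bonds of the old skeleton show C7-C4 with a bond order of 1.60 and C9-N8 with a bond order of 1.42.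

Now we can ask how far the new bonds have come. C5-C7 has covered 24% of the way to its product bond order, and C9-C4 has covered 26% of the way to its product bond order. Side by side on the board, at the transition state, C9-C4 and C5-C7 are about equally far along. The path has a single stage, with a synchronicity of 0.96 at the transition state. On average the two forming bonds stand at 25% of their change in bond order at the transition state. The blind forecast that the transition state would be early holds: this is an early transition state.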